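`CC(=O)O[C:9]1=[CH:5][C:3](=O)[C@H:2]1C`

How much of the bond C3-C2 remains at the transition state? A sceptic starts with the drawing, which is `CC(=O)O[C:9]1=[CH:5][C:3](=O)[C@H:2]1C>>CC(=O)O/[C:9]([CH:5]=[C:3]=O)=[CH:2]/C`. The step drawn here, read from left to right, is an electrocyclic ring opening of a cyclobutenone to a vinylketene.

What has to change? The reactant holds a four-membered carbon ring. C3 bears the carbonyl oxygen, C5 a hydrogen, C9 the oxygen of an acetate group, and C2 a methyl group and a hydrogen. In the drawn product, C3-C2 breaks and the ring is gone. C3-C5 rises to a double bond, C9-C2 rises to a double bond, and C5-C9 drops to a single bond. So the drawing fixes both ends of the path and leaves several matters open. How stretched is the breaking bond at the saddle point? Where do the neighbouring bonds stand at that moment? Does charge collect at either end of the breaking bond? Is there any stop on the way, and what does the passage cost?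

Take the distance, since it can be stated plainly. The optimised structure has a C3-C2 distance of 1.57 Å at the reactant end of the path and a C3-C2 distance of 2.12 Å at the transition state. A distance is one measure, and the electrons offer another. Bond orders are Wiberg bond orders in the IAO basis and charges are IAO charges, at B3LYP-D3(BJ)/def2-SVP. The breaking bond stands at a C3-C2 bond order of 0.40 at the transition state, and C3-C2 has covered 58% of the way to its product bond order. What about its neighbours at that same point? The saddle point has a C3-C5 bond order of 1.35, a C9-C2 bond order of 1.30 and a C5-C9 bond order of 1.33. Where between reactant and product does this structure lie? This is a central transition state. Is it a true saddle point? The calculation finds a single imaginary frequency of 517i cm-1.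

Now the charges, each set beside the same atom's value in the reactant. The carbonyl carbon has 0.37 e on C3 at the reactant end of the path, then 0.40 e on C3 at the transition state. The ring carbon with the methyl group has -0.16 e on C2 at the reactant end of the path, then -0.23 e on C2 at the transition state.

Is there any stop along the way? The path has a single stage.

What remains to be known is the energy. The level is B3LYP-D3(BJ)/def2-TZVP//B3LYP-D3(BJ)/def2-SVP in the gas phase and the energies are given in electronic energy, unless something else is named; a barrier is counted from the reactant at its lowest located minimum. The calculation puts the climb at a 25.2 kcal/mol barrier at B3LYP-D3(BJ)/def2-TZVP//B3LYP-D3(BJ)/def2-SVP in the gas phase, in electronic energy, above the reactant at its lowest located minimum. Where does the step end? The calculation gives a -2.1 kcal/mol reaction energy at B3LYP-D3(BJ)/def2-TZVP//B3LYP-D3(BJ)/def2-SVP in the gas phase, in electronic energy, between the reactant and the product, each at its lowest located minimum. On the same geometries the more reliable ωB97M-V/def2-TZVP gives this step a barrier of 29.9 kcal/mol and a reaction energy of +2.1 kcal/mol. In electronic energy the step is therefore uphill, not downhill.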